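`O=C[c:8]1[cH:5][cH:7]o[cH:9]1.C[N:4]=[O:2]>>C[N:4]1[C@H:9]2O[C@H:7]([CH:5]=[C:8]2C=O)[O:2]1`

A furan bearing an aldehyde group on a ring carbon meets nitrosomethane. Of the new bond from the nitroso nitrogen to a furan carbon and the new bond from the nitroso oxygen to a furan carbon, which has come furthest at the transition state?

The furan is `O=C[c:8]1[cH:5][cH:7]o[cH:9]1`, the nitroso compound is `C[N:4]=[O:2]`, and the bicyclic product is `C[N:4]1[C@H:9]2O[C@H:7]([CH:5]=[C:8]2C=O)[O:2]1`. Two bonds form: C9-N4 and C7-O2. For the furan and the nitroso compound, where the path begins, the two partners lie side by side in one complex.

In the order reactant end of the path, transition state, product end, the bonds that change have these Wiberg orders (IAO basis, at B3LYP-D3(BJ)/def2-SVP): C9-N4 0.02, 0.77, 0.94; C7-O2 0.01, 0.40, 0.90; C8-C5 1.21, 1.45, 1.73; C9-C8 1.51, 1.05, 0.97; C5-C7 1.66, 1.29, 0.99; N4-O2 1.90, 1.26, 0.95.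

C9 is the furan carbon between the ring oxygen and the carbon that holds the aldehyde group, and N4 is the nitrogen that carries the methyl group; at the transition state C9-N4, which forms, has gone through 82% of its change in bond order, the most among the bonds that form or break, and C7-O2, which forms, through 44%, the least. A synchronicity of 1 would mean that the bonds that form or break (C9-N4 and C7-O2) have all gone through the same share of their change in bond order at the transition state; it is 0.70, and the bonds that only change their order are not counted in it.

Atom by atom, the IAO charge, at B3LYP-D3(BJ)/def2-SVP, in e at the reactant end of the path, the transition state, the product end: C9 0.06, 0.15, 0.16; C8 -0.11, -0.10, -0.09; C5 -0.19, -0.16, -0.12; C7 0.04, 0.17, 0.26; N4 0.08, 0.02, -0.09; O2 -0.24, -0.36, -0.32.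

O2 is the oxygen of the nitroso group, drawn with a double bond to N4 and with nothing else attached; on the way to the transition state O2 has become more negative by 0.12 e: the largest such shift among the labelled atoms. C7 is the other furan carbon next to the ring oxygen, the one with a plain ring carbon as its neighbour on the far side; on the way to the transition state C7 has become more positive by 0.13 e: the largest such shift among the labelled atoms.

Added up over the changing bonds that end at one atom, the Wiberg orders at the reactant end of the path, at the transition state and at the product end come to: O2 (C7-O2 and N4-O2): 1.91, 1.66, 1.85, lowest at the transition state; C7 (C7-O2 and C5-C7): 1.67, 1.69, 1.89, at the transition state neither lowest nor highest by as much as 0.10.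

With the reacting atoms of furan and nitroso group in a ring of six atoms at the endo transition state, the calculation finds a 19.3 kcal/mol barrier in electronic energy above the separated molecules at ωB97M-V/def2-TZVP//B3LYP-D3(BJ)/def2-SVP in the gas phase.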